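`C[C:10]1=[C:7](c2ccccc2)[C@H:4]2[O:8][C:11](=O)[C@:3]1(Cl)[CH:1]=[CH:6]2>>O=[C:11]=[O:8].C[c:10]1[c:3](Cl)[cH:1][cH:6][cH:4][c:7]1-c1ccccc1`

`C[C:10]1=[C:7](C(F)(F)F)[C@H:4]2[O:8][C:11](=O)[C@:3]1(Cl)[CH:1]=[CH:6]2>>O=[C:11]=[O:8].C[c:10]1[c:3](Cl)[cH:1][cH:6][cH:4][c:7]1C(F)(F)F`

Each of the two reactions drawn here, read from left to right, is a retro-Diels-Alder loss of carbon dioxide from the bicyclic adduct of a 2-pyrone and an alkyne.

The phenyl member and the trifluoromethyl member share one bicyclic skeleton. The bridgehead carbons C3 and C4 are linked by three bridges. One bridge is the double bond between C1 and C6, with a hydrogen on each of these carbons. Another is the double bond between C10 and C7. The third is a cyclic ester: C3 carries the carbonyl carbon C11, and C11 is tied through the ring oxygen O8 to C4. C3 also carries the chlorine, C4 carries a hydrogen, and C10 carries a methyl group. The two all-carbon bridges and the bridgeheads make up a ring of six carbons.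

In both members two bonds break, C3-C11 and C4-O8, and no new pair of atoms becomes bonded. The ester bridge departs as one unit: C11, O8 and the carbonyl oxygen make carbon dioxide. The six-carbon ring remains and is drawn as a benzene ring, with the methyl group on C10, the chlorine on C3 and hydrogens on C1, C6 and C4.

The one group that changes stands on C7: a phenyl ring in the phenyl member, a trifluoromethyl group in the trifluoromethyl member. It stays on C7 in the benzene product. C7 is bonded directly to C4, an end of the breaking C4-O8 bond, and this places the group next to a reacting atom.

All barriers here are electronic energies from one level, B3LYP-D3(BJ)/def2-SVP; the zero of both barriers is the reactant at its lowest located minimum; both media use one set of geometries, optimised in the gas phase; which barrier is the lower is said only for gaps over 1.0 kcal/mol. In the gas phase the calculation gives 15.2 kcal/mol for the phenyl member and 14.0 kcal/mol for the trifluoromethyl member, a gap of 1.2 kcal/mol with the trifluoromethyl member as the lower. In a conductor-like polarizable continuum model of toluene, the phenyl member has a barrier of 14.7 kcal/mol and the trifluoromethyl member one of 13.9 kcal/mol; the gap, 0.8 kcal/mol, is too close to call. Set against the gas phase, the conductor-like model of toluene moves the phenyl member's barrier by -0.5 kcal/mol and the trifluoromethyl member's by -0.1 kcal/mol; the gap, the trifluoromethyl member's barrier less the phenyl member's, goes from -1.2 kcal/mol to -0.8 kcal/mol: a move of 0.4 kcal/mol. Taking the counted pairs of the class together, 329 pairs of 247 reactions, the median size of a barrier's move is 0.5 kcal/mol, that of a gap's move 0.2 kcal/mol; 0.4 kcal/mol or less is the move of eight gaps in ten; 129 of the pairs have a gap that is called in the gas phase: in the conductor-like model of toluene the order is kept in 115 of these, turned round in none and too close to call in 14; the class's count takes in this pair too. As for a further pair of this class, what the gap is in the gas phase serves as the estimate in the conductor-like model of toluene, and eight of ten stay within 0.4 kcal/mol of that; a barrier by itself moves by 0.5 kcal/mol in the median, at least twice as far as a gap (0.2 kcal/mol); how true the continuum model is lies outside these numbers. The gap of this pair moves by 0.4 kcal/mol, which lies within the 0.4 kcal/mol that covers eight cases of ten; the order of the two is called in the gas phase and too close to call in the conductor-like model of toluene.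

How often such an estimate holds was counted on some computed cases of the class; for further cases it may hold less often.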